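`CC[C:4]#[N+:1][O-:2].O=C1C=C(Br)C(=O)[CH:9]=[CH:5]1`

C4-C9 and O2-C5 are the two bonds that have to be made in `CC[C:4]#[N+:1][O-:2].O=C1C=C(Br)C(=O)[CH:9]=[CH:5]1>>CC[C:4]1=[N:1][O:2][C@H:5]2C(=O)C=C(Br)C(=O)[C@@H:9]12`, and no bond breaks outright. One reactant is a nitrile oxide: an ethyl group sits on C4, a triple bond joins C4 to N1, and O2 is attached to N1, with a formal positive charge on N1 and a formal negative charge on O2. The other reactant is a benzoquinone, a six-membered ring with two carbonyl groups opposite each other and a bromine on one ring carbon. Its unsubstituted ring double bond joins C5 and C9, and each of these two atoms carries one hydrogen and has a carbonyl carbon as its other ring neighbour. The carbonyl carbon on C9 is the one attached to the bromine-bearing carbon. In the reaction C4-N1 drops to a double bond and C9-C5 drops to a single bond, and the formal charges on N1 and O2 disappear. The new ring has five atoms: C4, N1, O2, C5 and C9. C5 and C9 are now stereocentres, each with one hydrogen. For this reaction's class there is a card (the numbers of one class's reactions, counted together), made from 35 reactions that we computed ourselves; as drawn, each is a 1,3-dipolar cycloaddition of a nitrile oxide to an alkene; all of them pair a nitrile oxide with a 2-substituted 1,4-benzoquinone; their size: 14 to 18 non-hydrogen atoms in all. Measured from the separated molecules, every barrier here is an electronic energy at ωB97M-V/def2-TZVP//B3LYP-D3(BJ)/def2-SVP in the gas phase. Eight of ten barriers of the card lie between 6.0 kcal/mol and 11.1 kcal/mol; the median is 8.8 kcal/mol. Tried on its own members, each left out in turn, the median of the others misses the calculated barrier by 1.9 kcal/mol on the mean; 57% of these estimates lie within two kcal/mol. Estimated from the other members alone, this reaction's barrier is 8.8 kcal/mol. This reaction's own calculation finds a barrier of 6.3 kcal/mol. This reaction's barrier falls inside the span of eight of ten of the card's barriers. The estimate stands 2.5 kcal/mol too high, which is larger than the 1.9 kcal/mol that the card errs by on the mean. At the saddle point, in eight of ten of the card's reactions C4-C9 measures between 2.09 Å and 2.20 Å; the card's estimate is 2.14 Å, the calculated length 2.14 Å; in eight of ten of the card's reactions O2-C5 measures between 2.16 Å and 2.37 Å; the card's estimate is 2.26 Å, the calculated length 2.20 Å.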